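`C[C:7](=[O:9])[CH:1]=[C:4]=[O:3].N#C[C:10]#[C:5]C#N`

The bonds to make, O9-C10 and C4-C5, stand between labelled atoms of the reaction as drawn: `C[C:7](=[O:9])[CH:1]=[C:4]=[O:3].N#C[C:10]#[C:5]C#N>>C[c:7]1[o:9][c:10](C#N)[c:5](C#N)[c:4](=[O:3])[cH:1]1`.

The step drawn here, read from left to right, is a [4+2] cycloaddition of an alpha-oxoketene with an alkyne to a 4H-pyran-4-one.

What are the molecules on each side? On the left, `C[C:7](=[O:9])[CH:1]=[C:4]=[O:3]` is the alpha-oxoketene: C7 carries a methyl group and the ketone oxygen O9, C1 carries one hydrogen and links C7 to C4, and C4 is the ketene carbon, double-bonded to both C1 and O3. Its partner `N#C[C:10]#[C:5]C#N` is the alkyne, with C10 and C5 joined by a triple bond and each carrying one cyano group. On the right, `C[c:7]1[cH:1][c:4](=[O:3])[c:5](C#N)[c:10](C#N)[o:9]1` is one six-membered ring of O9, C10, C5, C4, C1 and C7.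

What is gone? Neither molecule loses a link between two atoms; what goes is bond order, as drawn. C7-C1 rises to a double bond. O9-C7 drops to a single bond, and C1-C4 drops to a single bond. C10-C5, a triple bond in the alkyne, is a double bond in the ring.

What stands at the reacting atoms in the product? O9 is the ring oxygen, between C7 with its methyl group and C10 with its cyano group. C5 bears the other cyano group, and C4 bears O3 outside the ring.

Only the level of the energy changes: the geometries are those of B3LYP-D3(BJ)/def2-SVP; by reaction energy is meant the difference between the separate, relaxed molecules of the two sides; the comparison is of electronic energies in the gas phase.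

This step's reaction energy reads -48.1 kcal/mol at B3LYP/def2-SVP and -55.0 kcal/mol at B3LYP-D3(BJ)/def2-SVP; that is a shift of -6.9 kcal/mol.

Within the class, over 277 counted steps, the same change of level shifts the reaction energy by -6.0 kcal/mol in the median, by -7.2 kcal/mol to -4.8 kcal/mol in eight of ten; among those counted, this step lies inside that span.

Given a further step of the class, take 6.0 kcal/mol off its reaction energy at B3LYP/def2-SVP to estimate the one at B3LYP-D3(BJ)/def2-SVP, allowing 1.2 kcal/mol, as far as that span reaches from the median; such a margin covers the move from one level to the other and says nothing of the error left at the second.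

Applied to this step, the rule turns -48.1 kcal/mol into -54.1 kcal/mol (less 6.0 kcal/mol); the value computed at B3LYP-D3(BJ)/def2-SVP is -55.0 kcal/mol; 0.9 kcal/mol apart, inside the margin.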